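Which bonds have to be made and which broken in `C[c:7]1[n:4][n:1][cH:3][n:9][n:10]1.CCC[CH:6]=[CH2:8]>>CCC[C@@H:6]1[C@@H:3]2[N:1]=[N:4][C@@:7](C)([N:10]=[N:9]2)[CH2:8]1`? As drawn, from left to right, this step is a Diels-Alder reaction of an azine with an alkene. Two bonds are new on the product side: C7-C8 forms, and C3-C6 forms. No bond is lost outright as drawn; the remaining changes are changes of bond order. The left-hand partner, `C[c:7]1[n:4][n:1][cH:3][n:9][n:10]1`, is a six-membered ring of four nitrogens and two carbons, with the nitrogens in adjacent pairs. The right-hand partner, `[CH2:8]=[CH:6]CCC`, is a terminal alkene with a propyl chain. C8-C6 drops to a single bond. N4-N1 rises to a double bond, and N10-N9 rises to a double bond. C7-N4 and C7-N10 drop to single bonds, as do N1-C3 and N9-C3. At the reacting atoms, C7 carries a methyl group and C3 a hydrogen. C6 carries the propyl chain and a hydrogen, and C8 is a methylene end with two hydrogens. The product, `CCC[C@H:6]1[CH2:8][C@:7]2(C)[N:10]=[N:9][C@H:3]1[N:1]=[N:4]2`, is bicyclic: C3 and C7 are its bridgeheads, linked through N1 and N4 on one bridge, through N9 and N10 on a second, and through C6 and C8 on a third. One set of geometries, optimised at B3LYP-D3(BJ)/def2-SVP, serves both levels; a reaction energy is the difference between the separate, relaxed molecules of the two sides; all energies are electronic energies in the gas phase. For this step the calculation gives a reaction energy of -23.5 kcal/mol at B3LYP-D3(BJ)/def2-SVP and of -26.9 kcal/mol at ωB97M-V/def2-TZVP: the reaction energy shifts by -3.4 kcal/mol. Within the class, over 586 counted steps, the median shift is -3.8 kcal/mol, with eight of ten between -5.1 kcal/mol and -2.7 kcal/mol; this step is among those counted and lies inside that span. For a further step of this class, the class's rule gives that step's reaction energy at ωB97M-V/def2-TZVP as the one at B3LYP-D3(BJ)/def2-SVP less 3.8 kcal/mol; 1.3 kcal/mol is the margin, as far as that span reaches from the median; the margin tells how well the one level can stand in for the other in this class, not how accurate either is. For this step the rule yields -23.5 kcal/mol less 3.8 kcal/mol, that is -27.3 kcal/mol; the value computed at ωB97M-V/def2-TZVP is -26.9 kcal/mol, 0.4 kcal/mol away, inside the margin.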